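How does the step `C[CH:1](O)[CH:7](C)[CH2:4][O:8]O>>C[CH:1](O)[CH2:4][CH:7](C)[O:8]O` reorganise its bonds, what does its transition state look like, and how high is the barrier?

C1-C4 and C7-O8 have to form, and C1-C7 and C4-O8 have to break. Two bonds are made and two are lost, and all four run among the same four atoms: C1, C7, C4 and O8. C4 and C7 are joined in both structures, so C1 moves from C7 to C4, and O8 moves from C4 to C7. The two groups exchange places across that link. C1 carries a hydroxyl group, a methyl group and a hydrogen. C7 carries a methyl group and a hydrogen. C4 is a methylene carbon, and O8 is the inner oxygen of a hydroperoxy group. In the product, the hydroperoxy group stands on C7, and C4 is the methylene carbon between C1 and C7.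

Four questions are open. Does the exchange pass through an intermediate? How far has each bond come at the transition state? Which end of the breaking C4-O8 takes up electrons? What does the exchange cost?

On the first question, the path has a single stage. At the transition state, C1, C7, O8 and C4 form a ring of four atoms. The optimised structure has 2.15 Å for C1-C4 and 2.28 Å for C7-O8 and 2.29 Å for C1-C7 and 2.09 Å for C4-O8 at the transition state. The two breaking bonds start from C1-C7 measuring 1.54 Å at the reactant end of the path and C4-O8 measuring 1.41 Å. The two forming bonds end at C1-C4 measuring 1.54 Å at the product end of the path and C7-O8 measuring 1.43 Å.

Bond orders are Wiberg bond orders in the IAO basis and charges are IAO charges. In the forming pair, C1-C4 has covered 35% of the way to its product bond order at the transition state, and C7-O8 has covered 21% of the way to its product bond order. In the breaking pair, C1-C7 has covered 72% of the way to its product bond order, and C4-O8 has covered 76% of the way to its product bond order. As for the sequence, along the path C7-O8 lags behind C4-O8, and along the path C1-C7 changes before C7-O8. Over all four bonds, the four forming and breaking bonds have made 51% of their change in bond order on average at the transition state, and this is a central transition state. The exchange has a synchronicity of 0.70 at the transition state.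

At the oxygen end of the breaking bond, the calculation has O8 with a charge of -0.23 e at the reactant end of the path and O8 with a charge of -0.46 e at the transition state. The carbon end shows C4 with a charge of -0.03 e at the reactant end of the path and C4 with a charge of -0.11 e at the transition state.

That leaves the cost of the exchange. Barriers are counted from the minimum at the reactant end of the path; unless something else is named they are given in electronic energy, in the gas phase, at B3LYP-D3(BJ)/def2-SVP. For this step the calculation arrives at a barrier in electronic energy above the minimum at the reactant end of the path at B3LYP-D3(BJ)/def2-SVP in the gas phase that comes to 96.8 kcal/mol. Reactant and product are isomers, and the step ends with a 0.4 kcal/mol reaction energy in electronic energy between the minima at the two ends of the path at B3LYP-D3(BJ)/def2-SVP in the gas phase.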